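Bonds to make and break in `C[C:4](=[CH2:7])[CH-:6][N+:2](c1cccc(C#N)c1)=[CH2:8]>>C[C:4]1=[CH:6][N:2](c2cccc(C#N)c2)[CH2:8][CH2:7]1`: C8-C7 forms between the two methylene ends, and no bond breaks outright. N2-C8 drops to a single bond, C4-C7 drops to a single bond, and C6-C4 rises to a double bond. The reactant is an open chain, neutral overall, with a formal plus charge on N2 and a formal minus charge on C6. N2 sits in the middle of it: double-bonded to C8 as drawn, single-bonded to C6, and carrying a phenyl ring with a cyano group meta to the ring carbon on N2. C6 bears one hydrogen and links N2 to C4. C4 bears a methyl group and is double-bonded to C7. C8 and C7 are the two tips of the chain, each with two hydrogens. The product has one new ring, of five atoms, with one nitrogen among them. In it the formal charges are gone, N2 is a neutral ring nitrogen, and C6 and C4 are the two carbons of the ring's one double bond.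

49 reactions that we have computed ourselves make up a card (a summary in numbers, counted over reactions of one class) of this reaction's class: each is, as drawn, a 1,5-electrocyclisation of a C-vinyl azomethine ylide; without exception they start from an N-methyl azomethine ylide with a CH2 end and a 1-substituted vinyl group on its other carbon, or an azomethine ylide with a CH2 end and a prop-1-en-2-yl group on its other carbon and a carbon group on nitrogen. Measured from the minimum at the reactant end of the path, every barrier here is an electronic energy at ωB97M-V/def2-TZVP//B3LYP-D3(BJ)/def2-SVP in the gas phase. From 7.5 kcal/mol to 10.5 kcal/mol run the middle eight tenths of the card's barriers; the median of all is 8.8 kcal/mol. The card checks itself: one member is left out and estimated by the median of the rest, and so each in turn; the mean miss is 1.0 kcal/mol, and for 88% of the members the estimate comes within two kcal/mol. Made without this reaction, the estimate is 8.8 kcal/mol. This reaction's calculated barrier is 7.9 kcal/mol. Against the card's middle eight tenths this barrier lies inside the span. By 0.9 kcal/mol the estimate is too high: a miss about as large as the card's mean error, 1.0 kcal/mol. At the saddle point, for C8-C7 the card's middle eight tenths run from 2.43 Å to 2.54 Å, the card's estimate is 2.50 Å, the calculated length 2.53 Å.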